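Which bonds are made and broken in the step `Cl[C:4]([CH:8]=[CH2:6])=[CH2:2].N#C[C:9]#[C:3]C#N>>N#C[C:9]1=[C:3](C#N)[CH2:2][C:4](Cl)=[CH:8][CH2:6]1`, what is each molecule in it, and what margin belongs to a further step of this kind?

The step drawn here, read from left to right, is a Diels-Alder reaction with an alkyne as the dienophile.

Two bonds have to be made, C6-C9 and C2-C3, and each joins an end of the diene to a carbon of the alkyne. No bond is lost outright; the other changes in the drawing are changes of bond order. C9-C3, the triple bond of the alkyne, is a double bond in the product. C4-C2 drops to a single bond, C6-C8 drops to a single bond, and C8-C4 rises to a double bond.

The left side holds two molecules. One is chloroprene, a chain of four carbons with two double bonds joined by a single bond and a chlorine atom on an inner carbon. The other is dicyanoacetylene, a carbon-carbon triple bond with a cyano group at each end. The right side holds one molecule, a ring of six carbons with two double bonds, and each of its two methylene groups stands between those double bonds. The chlorine sits on C4, next to C2, and C8 carries a hydrogen. C2 and C6 are methylene ends, while C3 and C9 each carry a cyano group.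

Reaction energies are differences between the separate, relaxed molecules of the two sides; electronic energies in the gas phase are used throughout; both levels are run on one set of geometries, from B3LYP-D3(BJ)/def2-SVP.

This step's reaction energy reads -59.6 kcal/mol at B3LYP/def2-SVP and -67.0 kcal/mol at B3LYP-D3(BJ)/def2-SVP; that is a shift of -7.4 kcal/mol.

For this class (121 counted steps), shifts run from -10.8 kcal/mol to -6.9 kcal/mol in eight cases of ten, with a median of -8.6 kcal/mol; this step, one of those counted, lies inside that span.

With a further step of this class in hand, the class's rule gives that step's reaction energy at B3LYP-D3(BJ)/def2-SVP as the one at B3LYP/def2-SVP less 8.6 kcal/mol, usually to within 2.2 kcal/mol, as far as that span reaches from the median; what the margin covers is the shift's spread among the counted steps, not the error of either level.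

Applied to this step, the rule turns -59.6 kcal/mol into -68.2 kcal/mol (less 8.6 kcal/mol); at B3LYP-D3(BJ)/def2-SVP the calculation gives -67.0 kcal/mol, 1.2 kcal/mol away, inside the margin.

How often such an estimate holds was counted on some computed cases of the class; for further cases it may hold less often.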